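Problem. Take the reaction `N[CH2:2][CH2:1][OH:6].CC(C)[C:7](O)=[O:5]>>[O:6]=[CH2:1].CC(C)[C:7](O)([OH:5])[CH2:2]N`, in which an amino alcohol and a carboxylic acid give formaldehyde and a geminal diol. How high is the barrier, and which of O5-H6 and C7-C2 is further along at the transition state? The convention for the answer comes next. Bond orders (Wiberg, IAO basis) and IAO charges are ours, at B3LYP-D3(BJ)/def2-SVP on the geometries of the RGD1 data set. The saddle point and the energies are that set's own: electronic energies at B3LYP-D3/TZVP in the gas phase, each side as the set optimised it, each molecule on its own. The set assigned the saddle point to this reaction with a trained classifier, and it reports no path followed from it at a DFT level.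

I read the structures. In the reactant `N[CH2:2][CH2:1][OH:6]`, C2 carries the amino group and is bonded to C1. C1 bears the hydroxyl oxygen O6, and O6 holds H6. In the acid `CC(C)[C:7](O)=[O:5]`, C7 is the carboxyl carbon and O5 is its doubly bonded oxygen.

Now the products. In `[O:6]=[CH2:1]`, C1 keeps only O6. So C1-C2 breaks and O6-H6 breaks, and C1-O6 rises to a double bond. In `CC(C)[C:7](O)([OH:5])[CH2:2]N`, C2 sits on C7 and the former H6 sits on O5. So C7-C2 forms and O5-H6 forms, and C7-O5 drops to a single bond.

I count the reacting atoms: C2, C1, O6, H6, O5, C7. They form a ring of six atoms at the transition state.

What do the distances in that ring look like? The optimised saddle point has lengths of 2.35 Å for C7-C2 and 1.00 Å for O5-H6 and 2.24 Å for C1-C2 and 1.71 Å for O6-H6 at the transition state.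

How far has each new bond come? On the carbon-carbon bond, C7-C2 has made 36% of its change in bond order. On the bond to hydrogen, O5-H6 has made 85% of its change in bond order. I write the comparison down plainly: O5-H6 is further along than C7-C2 at the transition state.

And the two breaking bonds? Here C1-C2 has made 63% of its change in bond order at the transition state, and O6-H6 has made 86% of its change in bond order.

Where does the transition state lie overall? In the calculation, the transition state is late.

How high is the climb? The calculation gives a barrier above the separate reactants that comes to 76.3 kcal/mol.

What does the step cost overall? I note a reaction energy that comes to 22.3 kcal/mol.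

And the way back? It has a reverse barrier of 54.0 kcal/mol above the separate products.

Answer: a barrier of 76.3 kcal/mol above the separate reactants at B3LYP-D3/TZVP; O5-H6 further along than C7-C2 at the transition state.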